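`CC(C)[C:2]1=[CH:6][C@H:5](C)[C:1](=[O:8])[CH2:9]1`

A methyl group sits on C5 and an isopropyl group on C2, while C1 carries the carbonyl oxygen O8, in the reaction drawn as `CC(C)[C:2]1=[CH:6][C@H:5](C)[C:1](=[O:8])[CH2:9]1>>CC(C)[C:2](/[CH:6]=[CH:5]\C)=[CH2:9].[C-:1]#[O+:8]`. As drawn, from left to right, this step is a cheletropic loss of carbon monoxide from a cyclic ketone to a diene.

What is the reactant? The ketone `CC(C)[C:2]1=[CH:6][C@H:5](C)[C:1](=[O:8])[CH2:9]1` has a five-membered ring that runs C1, C5, C6, C2, C9 and back to C1. C2 and C6 are joined by the ring double bond. C5 and C9 each lie between C1 and one end of that double bond. C5 is a stereocentre and bears a hydrogen beside its methyl group; C9 is a methylene; C6 bears one hydrogen; C2 bears no hydrogen.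

Which bonds break? C5-C1 and C9-C1 break in the same step. These are the two ring bonds of C1, and the ring opens at both of them. Of its neighbours, C1 keeps O8 alone.

What becomes of the carbon and oxygen pair? C1-O8 rises to a triple bond in carbon monoxide, `[C-:1]#[O+:8]`, drawn with a formal negative charge on C1 and a formal positive charge on O8.

What is new in the five-carbon chain that stays behind? It is the open diene `CC(C)[C:2](/[CH:6]=[CH:5]\C)=[CH2:9]`. C5-C6 rises to a double bond and C2-C9 rises to a double bond, while C6-C2 drops to a single bond between them. C9 is now a terminal methylene, C2 still bears the isopropyl group, and C5 is no longer a stereocentre. The C5-C6 double bond is drawn cis.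

Electronic energies in the gas phase, barriers from the reactant at its lowest located minimum; both levels on geometries from B3LYP-D3(BJ)/def2-SVP. This step's barrier reads 57.6 kcal/mol at B3LYP-D3(BJ)/def2-SVP and 60.9 kcal/mol at ωB97M-V/def2-TZVP, a move by +3.3 kcal/mol. The class's own record, 378 steps computed alike: a median move of +2.5 kcal/mol, eight of ten from +1.2 kcal/mol to +3.4 kcal/mol: this step lies inside that span. A next step of this class computed alike: its barrier at B3LYP-D3(BJ)/def2-SVP plus the class's median, give or take 1.3 kcal/mol, is what to expect at ωB97M-V/def2-TZVP: it held in eight of ten or more of these steps. On this step itself 57.6 kcal/mol with the median added gives 60.1 kcal/mol, 0.8 kcal/mol from the 60.9 kcal/mol at ωB97M-V/def2-TZVP: within that allowance.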